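Which bonds have to be made, which have to change, and between which labelled atoms? Put the reaction on the board and read it with me: `O=[C:9]=[CH:5]Cl.CC(C(C)C)=[C:1]=[O:6]>>C/C(C(C)C)=[C:1]1/[C@H:5](Cl)[C:9](=O)[O:6]1`.

The step drawn here, read from left to right, is a [2+2] cycloaddition of two ketenes to a 4-alkylidene beta-lactone (the diketene type).

You need two new bonds: C5-C1 forms, and C9-O6 forms. Does anything break? Between these atoms, no bond does. Two double bonds change: C5-C9 drops to a single bond, and C1-O6 drops to a single bond.

Now, who is who? The molecule on the left is chloroketene, a chain of oxygen, C9 and C5. C9 is the central carbon, double-bonded to its unlabelled oxygen and to C5. C5 is the end carbon, and it carries one hydrogen and one chlorine. The molecule on the right is a second ketene. C1 is its central carbon, double-bonded to O6 and to an unlabelled carbon, and that unlabelled carbon carries a methyl group and an isopropyl group.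

What stands at the reacting atoms, then? Chlorine stands directly on C5, next to its hydrogen. C9 and C1 carry no group beyond the atoms of their ketene chains. The methyl and isopropyl groups stand on the carbon next to C1.

Notice which atoms of each ketene are used. From chloroketene you use the two carbons, C5 and C9, and the oxygen on C9 stays out of the new bonds. From the second ketene you use the central carbon and its oxygen, C1 and O6, and the double bond from C1 to the unlabelled carbon is drawn on both sides of the arrow.

What do you get? The product is drawn with a four-membered ring of three carbons and one oxygen. Walk round it: C1 is joined to C5, C5 to C9, C9 to O6, and O6 to C1. C9 keeps its unlabelled oxygen as a carbonyl group. C1 carries the double bond out of the ring to the carbon with the methyl and isopropyl groups. C5 has four different neighbours, hydrogen, chlorine, C1 and C9, and it is drawn with one configuration.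

How far have the two forming bonds come at the saddle point, and where does that stand among steps of this kind?

At B3LYP-D3(BJ)/def2-SVP in the gas phase: electronic energies, counted from the complex of the two partners; a bond's progress is the share made of its change in Wiberg bond order between the path's two ends. This step's barrier is 22.9 kcal/mol and its reaction energy -31.4 kcal/mol. The saddle point has C5-C1 at 2.03 Å (bond order 0.38) and C9-O6 at 2.09 Å (bond order 0.23). There the two forming bonds have come 30% of their way on the mean; in its class, 251 steps computed alike, the median is 33% and eight of ten lie between 26% and 44%: this step lies inside that span. Cut in two at their median reaction energy, -30.8 kcal/mol, these steps part so: the more downhill half has its saddle points at a median of 28%, the other half at 39%: in this class the bonds have come less far at the saddle points of the more downhill steps; this step is of the more downhill half. Three classes computed alike, in the order of their median reaction energies, each with that median and with the median of how far the bonds have come at its saddle points: 166 steps of the kind a 1,3-dipolar cycloaddition of a nitrile ylide to an alkene: -61.9 kcal/mol, 23%; this step's own class, 251 steps: -30.8 kcal/mol, 33%; 45 steps of the kind a loss of dihydrogen from a cyclohexa-1,4-diene to an arene: -3.4 kcal/mol, 47%. Of every 100 steps of this step's class 97 have the bond in C5-C1's place further along at the saddle point, 0 the one in C9-O6's place, and in 3 the two are level or no call can be made; for this step no call can be made. Eight of ten or more of the steps of this step's class keep within 11 points of its median; allow for as much on a next step of the class; less far the more downhill that next step is. At the more reliable ωB97M-V/def2-TZVP the median reaction energy for the 1,3-dipolar cycloaddition of a nitrile ylide to an alkene would be about -70 kcal/mol in place of -61.9 kcal/mol.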